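`C[C:6]#[N+:9][N-:4][C:5](c1ccc([N+](=O)[O-])cc1)=[O:8]`

The bond to be made is C6-O8, and as drawn no bond has to be broken outright: `C[C:6]#[N+:9][N-:4][C:5](c1ccc([N+](=O)[O-])cc1)=[O:8]>>C[c:6]1[n:9][n:4][c:5](-c2ccc([N+](=O)[O-])cc2)[o:8]1`. As drawn, from left to right, this step is a ring closure of an N-acyl nitrile imine to a 1,3,4-oxadiazole.

Read the left side from the methyl end. The methyl group sits on C6, C6 is joined by a triple bond to N9, which bears a formal plus charge, N9 is bonded to N4, which bears a formal minus charge, and N4 is bonded to C5. C5 carries the nitrophenyl group and is double-bonded to O8. So C6, N9, N4, C5 and O8 form a chain, with C6 and O8 at its two ends. Joining those two ends closes the ring. On the right stands a five-membered ring with two nitrogens and one oxygen, and that ring carries no formal charge. N9 and N4 stay bonded to each other and end up side by side in the ring. C5 and C6 each end up between a ring nitrogen and O8.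

Bonds inside the chain have to change as well, as drawn. C5-O8 drops to a single bond, N4-C5 rises to a double bond, and C6-N9 is drawn triple on the left and double on the right. The nitrophenyl group and the methyl group are drawn alike on both sides.

With the drawing read, the numbers can come in. To settle the terms, barriers are counted from the minimum at the reactant end of the path; unless something else is named they are given in electronic energy, in the gas phase, at B3LYP-D3(BJ)/def2-SVP. By bond order is meant the Wiberg bond order in the IAO basis, by charge the IAO charge. The path runs in one stage.

C6 and O8 are the atoms to watch: 25% into the stretch of the path in which the bonds change, the electronic energy at B3LYP-D3(BJ)/def2-SVP in the gas phase stands at 7.2 kcal/mol above the minimum at the reactant end of the path; C6-O8 is 2.32 Å long (bond order 0.21).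

Where does the transition state lie? The transition state lies at 27% of the stretch of the path in which the bonds change. Judged by how far the bond changes have come, the transition state is early.

How high is the pass that has to be crossed to join C6 to O8? The calculation finds a barrier in electronic energy above the minimum at the reactant end of the path at B3LYP-D3(BJ)/def2-SVP in the gas phase that comes to 7.2 kcal/mol. Beside it stands a barrier in electronic energy above the minimum at the reactant end of the path at ωB97M-V/def2-TZVP//B3LYP-D3(BJ)/def2-SVP in the gas phase that comes to 5.3 kcal/mol.

At what point of the stretch does C6-O8 reach the middle of its change? C6-O8 reaches half of its change at 61% of the stretch of the path in which the bonds change.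

How do C6 and O8 stand on the other side of the pass? 73% into the stretch of the path in which the bonds change, the electronic energy at B3LYP-D3(BJ)/def2-SVP in the gas phase stands at 4.5 kcal/mol below the minimum at the reactant end of the path; C6-O8 is 1.76 Å long (bond order 0.71). The point at 73% of that stretch is not the path's end: its energy stands 26.3 kcal/mol above the minimum at the product end of the path. The step has a reaction energy of -30.8 kcal/mol in electronic energy between the minima at the two ends of the path at B3LYP-D3(BJ)/def2-SVP in the gas phase. With the geometries unchanged, a better level, ωB97M-V/def2-TZVP, gives this step a reaction energy of -38.8 kcal/mol.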